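`O=c1o[cH:8][cH:7][c:2](C(F)(F)F)[cH:1]1.CO[C:6]#[CH:9]>>CO[C:6]1=[CH:9][C@@H:1]2C(=O)O[C@H:8]1[CH:7]=[C:2]2C(F)(F)F`

`O=c1o[cH:8][cH:7][c:2](-c2ccccc2)[cH:1]1.CO[C:6]#[CH:9]>>CO[C:6]1=[CH:9][C@@H:1]2C(=O)O[C@H:8]1[CH:7]=[C:2]2c1ccccc1`

The two reactions shown share their class: either one, taken from left to right as drawn, is a Diels-Alder reaction of a 2-pyrone with an alkyne.

The single change between the two structures is the group on C2 of the pyrone: a trifluoromethyl group in the trifluoromethyl member, a phenyl group in the phenyl member. On the left-hand side of each reaction stand two separate molecules: that substituted pyrone, in which the chain C1, C2, C7, C8 links the carbonyl carbon to the ring oxygen, and the alkyne, whose C6 carries a methoxy group and whose C9 carries a hydrogen. On the right-hand side stands one molecule, a bridged bicyclic lactone with C1 and C8 as its bridgeheads. In both members two bonds form, C1-C9 and C8-C6, and these are the bonds that the right-hand side has and the left-hand side lacks. The triple bond of the alkyne is gone: C9-C6 is a double bond on the right. In the former pyrone ring, C1-C2 drops to a single bond, C7-C8 drops to a single bond, and C2-C7 rises to a double bond. The changed group sits on C2 on each side. C2 takes part in neither new bond, but its two ring bonds C1-C2 and C2-C7 change. It stands next to C1, an end of the new bond C1-C9, and C7 lies between it and C8, an end of the new bond C8-C6.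

Two reaction energies within 1.0 kcal/mol of each other are too close to call; otherwise the more negative one is named as the lower; both reaction energies are defined alike: the difference between the separate, relaxed molecules of the two sides, with the left-hand side subtracted; reactants and products keep the structures optimised at B3LYP-D3(BJ)/def2-SVP, at whichever level their energy is computed; what is compared throughout is the electronic reaction energy in the gas phase.

At B3LYP-D3(BJ)/def2-SVP the reaction energy of the trifluoromethyl member is -49.2 kcal/mol and that of the phenyl member -47.6 kcal/mol; the trifluoromethyl member's reaction energy is the lower of the two, by 1.6 kcal/mol.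

For the reaction energy at ωB97M-V/def2-TZVP the calculation returns -51.7 kcal/mol for the trifluoromethyl member and -49.7 kcal/mol for the phenyl member; the two differ by 2.0 kcal/mol, with the trifluoromethyl member the lower.

Run the phenyl member's reaction forwards and the trifluoromethyl member's backwards, on paper: the energy of that exchange is the phenyl member's reaction energy less the trifluoromethyl member's.

The step from B3LYP-D3(BJ)/def2-SVP to ωB97M-V/def2-TZVP changes the reaction energy of the trifluoromethyl member by -2.5 kcal/mol and that of the phenyl member by -2.1 kcal/mol; the difference was +1.6 kcal/mol and becomes +2.0 kcal/mol: a change of 0.4 kcal/mol.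

The count for this class covers 550 pairs built from 320 reactions: a pair's difference changes by a median of 0.4 kcal/mol, against 2.0 kcal/mol for a reaction energy alone, both as sizes; in eight pairs out of ten the change is 0.9 kcal/mol or less; 430 pairs can be ranked at B3LYP-D3(BJ)/def2-SVP, and at ωB97M-V/def2-TZVP the ranking is unchanged in 405, reversed in none and lost, as too close, in 25; this pair was itself counted for the class.

In the case of one more pair from this class, carry the difference at B3LYP-D3(BJ)/def2-SVP over unchanged; eight times out of ten the difference at ωB97M-V/def2-TZVP lies within 0.9 kcal/mol of that; the ranking is kept in 405 of 430 ranked pairs; one reaction energy alone shifts by 2.0 kcal/mol in the median, at least double the 0.4 kcal/mol of a difference; agreement between the two settings is counted; the accuracy of either level is a separate matter.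

This pair: a change of 0.4 kcal/mol in the difference, within the 0.9 kcal/mol that covers eight pairs in ten; at B3LYP-D3(BJ)/def2-SVP as at ωB97M-V/def2-TZVP, the lower reaction energy belongs to the trifluoromethyl member.

How often such an estimate holds was counted on some computed cases of the class; for further cases it may hold less often.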